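Which groups sit on or next to the reacting atoms of `CC(=O)O[C:5](=[CH2:6])[CH2:8][O:1][C:2](N(C)C)=[S:7]>>CC(=O)O[C:5]([CH2:6][S:7][C:2](N(C)C)=[O:1])=[CH2:8]`?

As drawn, from left to right, this step is a [3,3] rearrangement of an O-allylic thiono compound to the S-allylic thiolo compound, drawn as one step.

C5 carries an acetoxy group and is double-bonded to C6, a methylene end with two hydrogens. C8, a methylene carbon with two hydrogens, joins C5 to O1. O1 links C8 to C2, and C2 bears a dimethylamino group and is double-bonded to S7, which has no other neighbour.

What is each molecule? The reactant is a thionocarbamate, and its oxygen O1 carries an enol acetate chain through C8. The product is a thiolocarbamate, and its sulfur S7 carries an enol acetate chain through C6, with C8 as the methylene end on C5.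

Which sigma bonds change? O1-C8 breaks and S7-C6 forms.

Which bonds change their drawn order? In the carbamate part, C2-O1 rises to a double bond and S7-C2 drops to a single bond. In the chain, C8-C5 rises to a double bond and C5-C6 drops to a single bond.

All barriers rest on electronic energies from B3LYP-D3(BJ)/def2-SVP; the structures are the gas-phase ones throughout, and a solvent model is laid on them in single-point calculations; every barrier is taken from the reactant at its lowest located minimum. This step has a barrier of 32.0 kcal/mol in the gas phase and one of 29.8 kcal/mol in a conductor-like polarizable continuum model of acetonitrile, and the shift is -2.2 kcal/mol. With 367 steps of this class counted, the shifts centre on a median of -1.6 kcal/mol, with eight of ten inside -2.5 kcal/mol to -0.5 kcal/mol; this step belongs to those counted and lies within that span. When a further step of the class is taken up, the barrier in the conductor-like model of acetonitrile is estimated as the one in the gas phase less 1.6 kcal/mol, in most cases within 1.1 kcal/mol, the span's greatest distance from the median; the margin takes up the spread of the shift: how near a continuum model comes to a real solvent is another matter; the margin of this class is larger than half of its median shift (1.1 kcal/mol against 1.6 kcal/mol): in eight of ten counted steps the barrier shifts the same way, by -2.5 kcal/mol at one end and -0.5 kcal/mol at the other. For the step at hand, 32.0 kcal/mol less 1.6 kcal/mol gives 30.4 kcal/mol, while the conductor-like model of acetonitrile gives 29.8 kcal/mol, so that 0.6 kcal/mol lies between the two, inside the margin; the barrier in the gas phase, left as it is, lies 2.2 kcal/mol from the value computed in the conductor-like model of acetonitrile.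

How often such an estimate holds was counted on some computed cases of the class; for further cases it may hold less often.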